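Which groups sit on the reacting atoms of this step, `Clc1ccc([CH:6]=[N+:2]=[N-:1])cc1.CC(=O)[C:8]#[CH:4]>>CC(=O)[C:8]1=[CH:4][C@@H:6](c2ccc(Cl)cc2)[N:2]=[N:1]1`? C6 carries a hydrogen and a para-chlorophenyl ring, C8 carries an acetyl group, and C4 carries a hydrogen. As drawn, from left to right, this step is a 1,3-dipolar cycloaddition of a diazo compound to an alkyne.

What is each molecule on the left? One is an aryl diazomethane, an open chain of three atoms on the ring: C6 is double-bonded to N2, and N2 is double-bonded to N1. The formal positive charge stands on N2 and the formal negative charge on N1, which has no other neighbour. The other molecule is butynone, a methyl ketone whose carbonyl carbon is attached to C8, with C4 as the terminal carbon of the alkyne.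

What stands on the right? The product is a single neutral molecule built on a ring of five atoms, which runs C8, C4, C6, N2, N1 and back to C8. The two nitrogens are neighbours in this ring and carry no formal charge. C6 is the one ring atom with four single bonds, and it is drawn as a stereocentre of one defined configuration.

Which bonds are new and which are gone? Two bonds form, C6-C4 and N1-C8, and none breaks as drawn. The new C6-C4 bond joins the aryl-bearing carbon to the hydrogen-bearing end of the alkyne, and the new N1-C8 bond joins the terminal nitrogen to the acetyl-bearing end. C6-N2 drops to a single bond. C4-C8, a triple bond on the left, is a double bond on the right.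

Reaction energies are differences between the separate, relaxed molecules of the two sides; both levels are run on one set of geometries, from B3LYP-D3(BJ)/def2-SVP; the energies are electronic, in the gas phase. From B3LYP-D3(BJ)/def2-SVP to B3LYP-D3(BJ)/def2-TZVP this step's reaction energy goes from -52.5 kcal/mol to -47.3 kcal/mol: a shift of +5.2 kcal/mol. In this class, with 479 steps counted, the median shift is +5.4 kcal/mol and eight of ten fall between +4.5 kcal/mol and +7.5 kcal/mol; among those counted, this step lies inside that span. For a further step of this class, add 5.4 kcal/mol to the value at B3LYP-D3(BJ)/def2-SVP, and the result estimates that step's reaction energy at B3LYP-D3(BJ)/def2-TZVP, with a margin of 2.1 kcal/mol, that span's farthest reach from its median; the margin is on the shift between the two levels alone, not on how accurate either level is. This step by the rule: -52.5 kcal/mol plus 5.4 kcal/mol comes to -47.1 kcal/mol, against -47.3 kcal/mol at B3LYP-D3(BJ)/def2-TZVP; the two values lie 0.2 kcal/mol apart, inside the margin. For steps of this kind the more reliable ωB97M-V/def2-TZVP puts the reaction energy about 8 kcal/mol lower than B3LYP-D3(BJ)/def2-TZVP does, which would make it about -55 kcal/mol for this step.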